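In `C[C:2]1=[C:4](C2OCCO2)[O:8][C:3](=[O:5])[C:9]1=O>>C[C:2]([C:4](C1OCCO1)=[O:8])=[C:9]=O.[C-:3]#[O+:5]`, C2 carries a methyl group and C4 a dioxolane ring, attached through the ring carbon between its two oxygens, while C3 carries the carbonyl oxygen O5 and C9 a carbonyl oxygen of its own.

The step drawn here, read from left to right, is a loss of carbon monoxide from a furan-2,3-dione to an alpha-oxoketene.

The reactant is a five-membered ring of four carbons and one oxygen, with one carbon-carbon double bond and two adjacent carbonyl groups. Within it, O8 links C4 to the carbonyl carbon C3, and C3 is bonded to the second carbonyl carbon C9, which closes the ring at C2. O8-C3 and C3-C9 break, and these are the two bonds gone on the product side; no bond joins two atoms that were unbonded in the reactant. C3 leaves with O5 as carbon monoxide, drawn with a triple bond, a formal negative charge on C3 and a formal positive charge on O5. The other product is an open chain. O8, now bonded to C4 alone, is a ketone oxygen: O8-C4 rises to a double bond, and C2-C4 drops to a single bond. C9-C2 rises to a double bond, which makes C9 the central carbon of the ketene unit and C2 its substituted end.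

The energies are electronic, in the gas phase; only the level of the energy changes: the geometries are those of B3LYP-D3(BJ)/def2-SVP; by reaction energy is meant the difference between the separate, relaxed molecules of the two sides. At B3LYP-D3(BJ)/def2-SVP this step's reaction energy is 17.9 kcal/mol; at B3LYP-D3(BJ)/def2-TZVP it is 11.6 kcal/mol: a shift of -6.3 kcal/mol. For this class (350 counted steps), the median shift is -6.6 kcal/mol, with eight of ten between -7.7 kcal/mol and -6.1 kcal/mol; this step is among those counted and lies inside that span. On a further step of the class, the reaction energy at B3LYP-D3(BJ)/def2-TZVP is estimated as the one at B3LYP-D3(BJ)/def2-SVP less 6.6 kcal/mol, allowing 1.1 kcal/mol, that span's farthest reach from its median; that margin is on the change of level alone. Applied to this step, the rule turns 17.9 kcal/mol into 11.3 kcal/mol (less 6.6 kcal/mol); the calculation at B3LYP-D3(BJ)/def2-TZVP has 11.6 kcal/mol, a gap of 0.3 kcal/mol, inside the margin.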